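`C[CH:3]=[N+:8]=[N-:9].C[C:7]#[C:1]CO`

Look at the ring of five atoms in which the bonds change: C3, N8 and N9 from one molecule, C7 and C1 from the other. You begin with `C[CH:3]=[N+:8]=[N-:9]`, a three-atom chain that runs C3, N8, N9, with a positive formal charge on N8 and a negative one on N9. C3 carries a hydrogen and a methyl group. The partner is `C[C:7]#[C:1]CO`, where C7 and C1 share a triple bond, C7 carries a methyl group and C1 carries a hydroxymethyl group.

What can these two molecules do? C3 and N9 stand at the ends of the chain, and each needs a carbon of the triple bond. You have two ways to pair them. Path 2 is drawn as `C[CH:3]=[N+:8]=[N-:9].C[C:7]#[C:1]CO>>C[C@@H:3]1[N:8]=[N:9][C:7](C)=[C:1]1CO`. Here C3-C1 forms and N9-C7 forms, and you arrive at `CC1=C(CO)[C@H](C)N=N1`. Path 1 is drawn as `C[CH:3]=[N+:8]=[N-:9].C[C:7]#[C:1]CO>>C[C@@H:3]1[N:8]=[N:9][C:1](CO)=[C:7]1C`. Here C3-C7 forms and N9-C1 forms, and you arrive at `C[C:7]1=[C:1](CO)[N:9]=[N:8][C@H:3]1C`. Two bonds form on each path. On each path C3-N8 drops to a single bond, and the triple bond between C7 and C1 becomes a double bond. The two products differ in one respect: which ring carbon, C1 or C7, is joined to nitrogen.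

That leaves you with open questions. How far has each path come at its transition state? How high is each barrier? And does the choice of pairing show up in the charges?

Keep one convention in mind for what comes: bond orders are Wiberg bond orders in the IAO basis and charges are IAO charges, at B3LYP-D3(BJ)/def2-SVP. Start with the forming bonds. Path 2 brings them to lengths of 2.28 Å for C3-C1 and 2.32 Å for N9-C7 at the transition state of path 2. Path 1 brings its own pair to lengths of 2.25 Å for C3-C7 and 2.38 Å for N9-C1 at the transition state of path 1. Where do these structures stand along their paths? The transition state is early in both paths.

Now you need energies. The level is ωB97M-V/def2-TZVP//B3LYP-D3(BJ)/def2-SVP in the gas phase, the energies are given in electronic energy and a barrier is counted from the separated molecules, unless something else is named. How high are the two barriers, then? Set them side by side: the barrier in electronic energy above the separated molecules at ωB97M-V/def2-TZVP//B3LYP-D3(BJ)/def2-SVP in the gas phase on path 2, 15.4 kcal/mol, and that on path 1, 15.2 kcal/mol, are about the same. As a single gap, the barrier in electronic energy above the separated molecules at ωB97M-V/def2-TZVP//B3LYP-D3(BJ)/def2-SVP in the gas phase of path 1 and that of path 2 lie 0.2 kcal/mol apart, which counts as about the same. Can you name one path over the other? Path 1 and path 2 lie too close to name a winner.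

What about the far side of each path, the two products? Here the reaction energy in electronic energy between the separate, relaxed molecules of the two sides at ωB97M-V/def2-TZVP//B3LYP-D3(BJ)/def2-SVP in the gas phase on path 2, -58.9 kcal/mol, and that on path 1, -59.7 kcal/mol, are about the same.

Next, go back to the transition states and read the atoms one at a time. C3 comes into a new carbon-carbon bond on each path, and the charge on C3 at the transition state of path 2, -0.13 e, and that at the transition state of path 1, -0.12 e, are about the same. What of the other three atoms of the forming bonds? On path 2 you find N9 with a charge of -0.11 e at the transition state of path 2, C1 with a charge of -0.12 e and C7 with a charge of -0.07 e. On path 1 you find N9 with a charge of -0.13 e at the transition state of path 1, C7 with a charge of -0.08 e and C1 with a charge of -0.10 e.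

Finally, read the barriers from the method that produced the geometries. Path 2 has a barrier of 12.3 kcal/mol in electronic energy above the separated molecules at B3LYP-D3(BJ)/def2-SVP in the gas phase on path 2. Path 1 has a barrier of 11.3 kcal/mol in electronic energy above the separated molecules at B3LYP-D3(BJ)/def2-SVP in the gas phase on path 1.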